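Start with the groups on and next to the reacting atoms, all of which you can read from the drawing: `C[N+:3](C)([O-:6])[CH2:5][C:4]#[C:7]c1ccoc1>>C[N:3](C)[O:6][C:7](c1ccoc1)=[C:4]=[CH2:5]`. As drawn, from left to right, this step is a [2,3] shift of propargylamine N-oxides to O-allenyl hydroxylamines. What do you see on the left? N3 carries a formal positive charge, two methyl groups and O6, which has the formal negative charge. Its fourth partner is C5, a methylene carbon, and C5 is joined to C4, one end of the carbon-carbon triple bond. The other end, C7, bears a furan ring. That ring has five atoms, one of them oxygen, and the ring carbon joined to C7 is no neighbour of the ring oxygen. Which bonds change? C7-O6 forms and C5-N3 breaks. C4-C5 rises to a double bond, and C7-C4, triple on the left, is double on the right. What do you find on the right? C7 carries O6 and the furan ring, C4 has two double bonds, and C5 is a terminal methylene carbon. Which atoms carry a formal charge there? None: N3 and O6 are both neutral as drawn.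

The level is B3LYP-D3(BJ)/def2-SVP throughout, and the kind of energy is electronic; the structures are the gas-phase ones throughout, and a solvent model is laid on them in single-point calculations; each barrier stands above the reactant at its lowest located minimum. For this step the calculation gives a barrier of 17.6 kcal/mol in a conductor-like polarizable continuum model of acetonitrile and of 15.9 kcal/mol in the SMD (solvation model based on density) continuum model of acetonitrile, a shift of -1.7 kcal/mol with the change of model. Taking the 36 counted steps of the class together, the median of the shifts is -1.1 kcal/mol, and -1.7 kcal/mol to -0.8 kcal/mol is the span of eight in ten; this step does not belong to those counted and lies at the lower edge of that span. Should a further step of the class come up, to get the barrier in the SMD model of acetonitrile, take 1.1 kcal/mol off the one in the conductor-like model of acetonitrile, the margin being 0.6 kcal/mol, the span's greatest distance from the median; that margin is on the change of model alone; more than half of the median shift is margin here (0.6 kcal/mol of 1.1 kcal/mol): the direction carries to a further step, the size much less so. Taking this step as the case, 17.6 kcal/mol less 1.1 kcal/mol is 16.5 kcal/mol, and the calculation in the SMD model of acetonitrile has 15.9 kcal/mol, and that leaves 0.6 kcal/mol, inside the margin; had nothing been taken off, 1.7 kcal/mol would lie between the two. On the same geometries the more reliable ωB97M-V/def2-TZVP puts this step's gas-phase barrier 9.7 kcal/mol higher than B3LYP-D3(BJ)/def2-SVP does.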